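Start with what hangs on the reacting carbons of `C/[CH:7]=[CH:4]/[CH2:2][CH2:3]/[CH:5]=[CH:6]/CO`. C7 carries a methyl group and C6 carries a hydroxymethyl group. C7 is double-bonded to C4, and C5 is double-bonded to C6. Between the two alkenes sit the methylene carbons C2 and C3, joined by a single bond. In the product `C[C@@H:7]([CH:4]=[CH2:2])[C@@H:6](CO)[CH:5]=[CH2:3]` the chain has been rewired. C7-C6 forms as a new single bond. C2-C3 breaks. C4-C2 rises to a double bond, and so does C3-C5. C7-C4 drops to a single bond, and so does C5-C6. C2 and C3 finish as methylene ends of two vinyl groups, while C7 and C6 become neighbouring stereocentres, each still holding its original substituent. The six reacting atoms form a ring of six at the transition state, in the chair shape.

What would one say from the drawings alone? The forecaster reasoned that the making and the breaking of the two single bonds are coupled through the cyclic array of six electrons, so neither should run clearly in front of the other. The forecaster thought the two ends of the reaction would lie close in energy, and it reasoned that the transition state should therefore sit in the middle between them. The forecaster judged that the methyl and hydroxymethyl groups should do little electronically to the barrier, and that no pairing of substituents would push the path toward a second stage. It therefore expected a single passage through one transition state, with a barrier of the usual size for a rearrangement of this kind that has no activating group.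

Now the path itself, walked from the reactant end. Two conventions come in here: the level is B3LYP-D3(BJ)/def2-SVP in the gas phase and the energies are given in electronic energy, unless something else is named; a barrier is counted from the minimum at the reactant end of the path. Likewise, bond orders are Wiberg bond orders in the IAO basis.

The place to look at the start of the stretch is the gap between the two substituted carbons, set against the bond between the two methylene carbons. There, 4% into the stretch of the path in which the bonds change, the electronic energy at B3LYP-D3(BJ)/def2-SVP in the gas phase stands at 12.7 kcal/mol above the minimum at the reactant end of the path; C7-C6 is 2.55 Å long (bond order 0.06), C2-C3 is 1.59 Å long (0.93).

Next comes the top of the path. How high is the barrier? The calculation finds a barrier in electronic energy above the minimum at the reactant end of the path at B3LYP-D3(BJ)/def2-SVP in the gas phase that comes to 34.3 kcal/mol. On the same geometries, the second level yields a barrier in electronic energy above the minimum at the reactant end of the path at ωB97M-V/def2-TZVP//B3LYP-D3(BJ)/def2-SVP in the gas phase that comes to 40.3 kcal/mol. As for the height, the blind forecast of 32.0 kcal/mol for the barrier in electronic energy above the minimum at the reactant end of the path at B3LYP-D3(BJ)/def2-SVP in the gas phase came out 2.3 kcal/mol too low.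

Where on the stretch does that top lie? The transition state comes at 51% of the stretch of the path in which the bonds change. On its position, the blind forecast that the transition state would be central holds: judged by how far the bond changes have come, the transition state is central.

Do the two single bonds change side by side? C7-C6 reaches half of its change at 53% of the stretch of the path in which the bonds change, and C2-C3 reaches half of its change at 46% of that stretch. Turning to the sequence: the blind forecast that the two bonds would change together along the path has the numbers leaning against it: they put the breaking of C2-C3 ahead, though not by enough on every measure for a firm call.

How many stages does the path have? The forecast that the path would run in one stage holds: the path runs in one stage.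

That leaves the product end of the stretch, where the same two distances are worth a second look. In the computed path, 99% into the stretch of the path in which the bonds change, the electronic energy at B3LYP-D3(BJ)/def2-SVP in the gas phase stands at 14.9 kcal/mol above the minimum at the reactant end of the path; C7-C6 is 1.63 Å long (bond order 0.91), C2-C3 is 2.64 Å long (0.05).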